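What separates the four ways in which two molecules can join into one six-membered ring? The diene is `Cl/[CH:2]=[CH:1]/[CH:9]=[CH2:7]`, a chain of four carbons running from the methylene end C7 through C9 and C1 to C2, and C2 bears the chlorine. Its partner is `CC(C)C(=O)[CH:3]=[CH2:8]`, whose double bond joins the methylene end C8 to C3, and C3 bears the carbonyl group with its isopropyl substituent.

Each end of the diene has to find one end of the partner, and two pairings exist. In the ortho pairing, drawn as `Cl/[CH:2]=[CH:1]/[CH:9]=[CH2:7].CC(C)C(=O)[CH:3]=[CH2:8]>>CC(C)C(=O)[C@@H:3]1[C@@H:2](Cl)[CH:1]=[CH:9][CH2:7][CH2:8]1`, C7-C8 forms and C2-C3 forms. In that ring the carbon with the chlorine stands next to the carbon with the carbonyl group. In the meta pairing, drawn as `Cl/[CH:2]=[CH:1]/[CH:9]=[CH2:7].CC(C)C(=O)[CH:3]=[CH2:8]>>CC(C)C(=O)[C@@H:3]1[CH2:7][CH:9]=[CH:1][C@H:2](Cl)[CH2:8]1`, C7-C3 forms and C2-C8 forms. There the methylene carbon C8 stands between the carbons with the chlorine and the carbonyl group. Whichever pairing is taken, the remaining bonds of the reacting atoms shift alike: C9-C1 rises to a double bond, C7-C9 drops to a single bond, C1-C2 drops to a single bond and C8-C3 drops to a single bond.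

Each pairing then goes by two names, endo and exo, and each name has its own product: the exo ortho path ends at `CC(C)C(=O)[C@H:3]1[CH2:8][CH2:7][CH:9]=[CH:1][C@@H:2]1Cl`, the endo ortho path at `CC(C)C(=O)[C@@H:3]1[CH2:8][CH2:7][CH:9]=[CH:1][C@@H:2]1Cl`, the endo meta path at `CC(C)C(=O)[C@@H:3]1[CH2:7][CH:9]=[CH:1][C@H:2](Cl)[CH2:8]1` and the exo meta path at `CC(C)C(=O)[C@H:3]1[CH2:7][CH:9]=[CH:1][C@H:2](Cl)[CH2:8]1`. In all four transition states the reacting atoms form a ring of six atoms, and the carbonyl group on C3 is s-cis, its oxygen on the same side of its bond to C3 as the double bond C8-C3.

Three questions stay open. Does the ortho pairing or the meta pairing have the lower barrier? Does endo or exo make a difference within a pairing? And how far, and how evenly, have the new bonds come at each transition state?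

The last of these needs a measure. By bond order is meant the Wiberg bond order in the IAO basis, by charge the IAO charge, at B3LYP-D3(BJ)/def2-SVP. In the ortho pairing, the two forming bonds have made 35% of their change in bond order on average at the transition state of the exo ortho path, and the two forming bonds have made 34% of their change in bond order on average at the transition state of the endo ortho path. In the meta pairing, the two forming bonds have made 35% of their change in bond order on average at the transition state of the endo meta path, and the two forming bonds have made 35% of their change in bond order on average at the transition state of the exo meta path. Placed on the reaction coordinate, the transition state is early in all four paths.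

Now the energies. What follows is electronic energy at ωB97M-V/def2-TZVP on geometries from B3LYP-D3(BJ)/def2-SVP in the gas phase, with each barrier counted from the separated molecules, wherever nothing else is named. Within the ortho pairing, the calculation arrives at a barrier of 14.9 kcal/mol in electronic energy above the separated molecules at ωB97M-V/def2-TZVP//B3LYP-D3(BJ)/def2-SVP in the gas phase on the exo ortho path. The companion path shows a barrier of 14.5 kcal/mol in electronic energy above the separated molecules at ωB97M-V/def2-TZVP//B3LYP-D3(BJ)/def2-SVP in the gas phase on the endo ortho path. The meta pairing comes to a barrier of 15.8 kcal/mol in electronic energy above the separated molecules at ωB97M-V/def2-TZVP//B3LYP-D3(BJ)/def2-SVP in the gas phase on the endo meta path. Its companion path has a barrier of 16.2 kcal/mol in electronic energy above the separated molecules at ωB97M-V/def2-TZVP//B3LYP-D3(BJ)/def2-SVP in the gas phase on the exo meta path.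

Set side by side, the barrier in electronic energy above the separated molecules at ωB97M-V/def2-TZVP//B3LYP-D3(BJ)/def2-SVP in the gas phase of the endo ortho path and that of the exo ortho path lie 0.4 kcal/mol apart, which counts as about the same. On the verdict, the endo ortho path and the exo ortho path lie too close to name a winner. The series as a whole spans a range of 1.7 kcal/mol between the lowest and the highest value of the barrier in electronic energy above the separated molecules at ωB97M-V/def2-TZVP//B3LYP-D3(BJ)/def2-SVP in the gas phase in the series. Within the meta pairing, the barrier in electronic energy above the separated molecules at ωB97M-V/def2-TZVP//B3LYP-D3(BJ)/def2-SVP in the gas phase on the endo meta path, 15.8 kcal/mol, and that on the exo meta path, 16.2 kcal/mol, are about the same. Across the two pairings, the barrier in electronic energy above the separated molecules at ωB97M-V/def2-TZVP//B3LYP-D3(BJ)/def2-SVP in the gas phase on the exo meta path, 16.2 kcal/mol, is higher than that on the exo ortho path, 14.9 kcal/mol. Two further gaps lead to the endo ortho path. Starting from one meta path, from the endo meta path to the endo ortho path the barrier in electronic energy above the separated molecules at ωB97M-V/def2-TZVP//B3LYP-D3(BJ)/def2-SVP in the gas phase goes down by 1.3 kcal/mol, from 15.8 kcal/mol to 14.5 kcal/mol. Starting from the other, from the exo meta path to the endo ortho path the barrier in electronic energy above the separated molecules at ωB97M-V/def2-TZVP//B3LYP-D3(BJ)/def2-SVP in the gas phase goes down by 1.7 kcal/mol, from 16.2 kcal/mol to 14.5 kcal/mol.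

What sets the transition states apart in their structure? The evenness of the two forming bonds is one measure: in rising order of the synchronicity at the transition state: the endo ortho path, 0.61; the exo ortho path, 0.67; the endo meta path, 0.79, and the exo meta path, 0.80, about the same. Which new bond has come further in the ortho pairing? In the calculation, at the transition state of the exo ortho path, C7-C8 is further along than C2-C3, and at the transition state of the endo ortho path, C7-C8 is further along than C2-C3. The chlorine-bearing carbon offers one further contrast. The ortho transition states carry a charge of -0.13 e on C2 at the transition state of the exo ortho path and a charge of -0.14 e on C2 at the transition state of the endo ortho path. The meta transition states carry a charge of -0.11 e on C2 at the transition state of the endo meta path and a charge of -0.11 e on C2 at the transition state of the exo meta path.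

And the products on the far side of these barriers? In rising order of the reaction energy in electronic energy between the separate, relaxed molecules of the two sides at ωB97M-V/def2-TZVP//B3LYP-D3(BJ)/def2-SVP in the gas phase: the exo meta path, -48.9 kcal/mol, and the exo ortho path, -48.7 kcal/mol, about the same; the endo ortho path, -47.3 kcal/mol, and the endo meta path, -47.2 kcal/mol, about the same.

A second set of barriers comes with the geometries themselves. For the ortho pairing, the calculation also returns a barrier of 6.7 kcal/mol in electronic energy above the separated molecules at B3LYP-D3(BJ)/def2-SVP in the gas phase on the exo ortho path. Alongside it stands a barrier of 6.4 kcal/mol in electronic energy above the separated molecules at B3LYP-D3(BJ)/def2-SVP in the gas phase on the endo ortho path.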